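Question: which bonds change in the step `C/[C:7]([CH3:8])=[CH:5]/[CH:6]=[N:2]/C(F)F>>C[C:7](=[CH2:8])/[CH:5]=[CH:6]\[NH:2]C(F)F`, and where does this step stand within its class? In the reactant, C7 bears two methyl groups, one of them C8 with H8 on it, and N2 bears a difluoromethyl group and is doubly bonded to C6. The step drawn here, read from left to right, is a [1,5] sigmatropic shift of hydrogen from a methyl group, cis to the imine carbon and facing the lone pair of nitrogen, to the nitrogen of a 1-azadiene, giving a dienamine. The reactant is an imine whose C6 is joined through C5 to C7, with C5 and C7 doubly bonded, and C5 and C6 each carry one hydrogen. On the product side, N2-H8 is new and C8-H8 is gone. C8-C7 rises to a double bond, and C8 is a methylene end in the product. C7-C5 drops to a single bond. C5-C6 rises to a double bond. C6-N2 drops to a single bond. The product is a dienamine in which N2 bears the former H8 and the difluoromethyl group, C7 bears the other methyl group, and, as drawn, C7 and N2 stand cis across C5-C6. All energies are electronic energies in the gas phase; both levels are run on one set of geometries, from B3LYP-D3(BJ)/def2-SVP; by reaction energy is meant the difference between the reactant and the product, each at its lowest located minimum. From M06-2X/def2-TZVP to ωB97M-V/def2-TZVP this step's reaction energy goes from 3.3 kcal/mol to 3.9 kcal/mol: the reaction energy shifts by +0.6 kcal/mol. In this class, with 71 steps counted, the same change of level shifts the reaction energy by +1.1 kcal/mol in the median, by +0.7 kcal/mol to +1.4 kcal/mol in eight of ten; this step is among those counted and lies under that span. On a further step of the class, the estimate of the reaction energy at ωB97M-V/def2-TZVP is the value at M06-2X/def2-TZVP plus 1.1 kcal/mol, give or take 0.4 kcal/mol (how far that span reaches from its median); the margin is on the shift between the two levels alone, not on how accurate either level is. On this step: 3.3 kcal/mol plus 1.1 kcal/mol gives 4.4 kcal/mol, against 3.9 kcal/mol at ωB97M-V/def2-TZVP; the two values lie 0.5 kcal/mol apart, outside the margin.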